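How far along its path does the saddle point of this step lie, and where does that place the step among others of its class?

At the reactant end of the path, before any bond has started to change, there stand two molecules: diazomethane `[CH2:1]=[N+:3]=[N-:6]` and dimethyl ethynylboronate `COB(OC)[C:7]#[CH:2]`. The whole step, with its labelled atoms, is `[CH2:1]=[N+:3]=[N-:6].COB(OC)[C:7]#[CH:2]>>COB(OC)[C:7]1=[CH:2][CH2:1][N:3]=[N:6]1`. The step drawn here, read from left to right, is a 1,3-dipolar cycloaddition of a diazo compound to an alkyne.

Take the diazo compound atom by atom. C1 is a methylene end: it carries two hydrogens and a double bond to N3. N3 is the central nitrogen, with a formal positive charge, and it is bonded to C1 and to N6. N6 is the terminal nitrogen, with a formal negative charge, and its one neighbour is N3.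

The alkyne has a triple bond between C2 and C7. C2 carries one hydrogen. C7 carries a boron atom, and that boron bears two methoxy groups; its three bonds go to C7 and to two oxygen atoms. The boron group is thus the one substituent other than hydrogen on any of the reacting atoms.

Two bonds form in this step. C1-C2 is a new bond, joining the methylene end of the diazo compound to the hydrogen-bearing carbon of the alkyne. N6-C7 is the other new bond, joining the terminal nitrogen to the boron-bearing carbon. C1-N3 drops to a single bond, and C2-C7 drops to a double bond. N3-N6 is drawn as a double bond on both sides of the arrow. No pair of atoms bonded in the reactants comes apart.

The product `COB(OC)[C:7]1=[CH:2][CH2:1][N:3]=[N:6]1` contains a ring of five atoms, which runs C1, C2, C7, N6, N3. In it C1 is a methylene carbon with its two hydrogens, C2 has its one hydrogen, and C7 has the boron group with both methoxy groups.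

Between the two ends lies the saddle point, where the reacting atoms form a ring of five atoms. The path was followed from that point to both ends, and the question now concerns how far C1-C2 and N6-C7 have come there.

How far a bond has come means the share that it has made of its change in Wiberg bond order between the path's two ends; energies are electronic, at B3LYP-D3(BJ)/def2-SVP, in the gas phase, counted from the complex of the two partners. This step's barrier is 13.2 kcal/mol and its reaction energy -46.0 kcal/mol. At the saddle point C1-C2 measures 2.13 Å (bond order 0.36) and N6-C7 measures 2.56 Å (bond order 0.19). On the mean the two forming bonds have come 26% of their way at the saddle point; the 233 steps of its class computed alike show a median of 27%, eight of ten between 23% and 30%: this step lies inside that span. Of these steps the half with a reaction energy of -44.0 kcal/mol or under has its saddle points at a median of 25%, the other half at 28%: in this class the bonds have come less far at the saddle points of the more downhill steps; this step is of the more downhill half. Three classes computed alike, in the order of their median reaction energies, each with that median and with the median of how far the bonds have come at its saddle points: this step's class, 233 steps: -44.0 kcal/mol, 27%; a [2+2] cycloaddition of two ketenes to a cyclobutane-1,3-dione, 68 steps: -27.8 kcal/mol, 39%; a cheletropic loss of sulfur dioxide from a 3-sulfolene to a diene, 408 steps: +1.1 kcal/mol, 54%. A next step of this step's class has 4 points to allow for around the class's median: eight of ten or more of its steps keep within that; less far the more downhill that next step is. At the more reliable ωB97M-V/def2-TZVP the median reaction energy for the cheletropic loss of sulfur dioxide from a 3-sulfolene to a diene would be about +14 kcal/mol in place of +1.1 kcal/mol.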